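Start with the reactant, `N#CC[C@H:9]1[CH:3]=[CH:4][CH2:6][S@@:7](=O)[O:2]1`. It is a six-membered ring. Carbon C9 carries a cyanomethyl group and one hydrogen, and it is bonded to the ring oxygen O2 on one side and to C3 on the other. C3 and C4 share the carbon-carbon double bond of the ring. C4 is joined to the methylene carbon C6, and C6 to the sulfur S7. S7 is bonded to O2 and carries a second oxygen, doubly bonded and outside the ring. The cyano group stands on the side chain, one carbon away from C9, and C3, C4 and C6 bear only hydrogens besides their ring neighbours.

The step as drawn is `N#CC[C@H:9]1[CH:3]=[CH:4][CH2:6][S@@:7](=O)[O:2]1>>N#CC/[CH:9]=[CH:3]\[CH:4]=[CH2:6].O=[S:7]=[O:2]`. The step drawn here, read from left to right, is a retro-hetero-Diels-Alder loss of sulfur dioxide from a sultine to a diene. The drawing shows two bonds that break, C6-S7 and C9-O2. C3-C9 rises to a double bond, and C6-C4 rises to a double bond, while C4-C3 drops to a single bond. O2-S7 rises to a double bond in the small molecule `O=S=O`. The other fragment is the open-chain diene `[CH2:6]=[CH:4]/[CH:3]=[CH:9]\CC#N`, with the cyanomethyl group on C9.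

Energies and bond orders now enter. Throughout, barriers are counted from the minimum at the reactant end of the path; unless something else is named they are given in electronic energy, in the gas phase, at B3LYP-D3(BJ)/def2-SVP. In the same way, bond orders are Wiberg bond orders in the IAO basis. The path runs in one stage.

How long are C6-S7 and C9-O2 on the climb, and how high does the energy stand there? 26% into the stretch of the path in which the bonds change, the electronic energy at B3LYP-D3(BJ)/def2-SVP in the gas phase stands at 20.1 kcal/mol above the minimum at the reactant end of the path; C6-S7 is 2.20 Å long (bond order 0.57), C9-O2 is 1.78 Å long (0.63).

Where does the transition state lie? The transition state lies at 40% of the stretch of the path in which the bonds change.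

How high is the barrier of this step? The calculation finds a barrier of 23.4 kcal/mol in electronic energy above the minimum at the reactant end of the path at B3LYP-D3(BJ)/def2-SVP in the gas phase. Beside it stands a barrier of 29.8 kcal/mol in electronic energy above the minimum at the reactant end of the path at ωB97M-V/def2-TZVP//B3LYP-D3(BJ)/def2-SVP in the gas phase.

How far have the bond changes come at the transition state? Judged by how far the bond changes have come at the transition state, 54% on average (under 40% early, over 60% late), the transition state is central; the per cent of the stretch says where it lies on the way, which is another measure.

How long are C6-S7 and C9-O2 on the descent from the saddle point, and what do their bond orders read there? 50% into the stretch of the path in which the bonds change, the electronic energy at B3LYP-D3(BJ)/def2-SVP in the gas phase stands at 22.2 kcal/mol above the minimum at the reactant end of the path; C6-S7 is 2.39 Å long (bond order 0.31), C9-O2 is 2.10 Å long (0.26).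

At 50% of that stretch the path is not yet at its end: the energy there lies 14.9 kcal/mol above the minimum at the product end of the path. The step comes out with a reaction energy of 7.3 kcal/mol in electronic energy between the minima at the two ends of the path at B3LYP-D3(BJ)/def2-SVP in the gas phase. The path computed for this step runs through the exo saddle point.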